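`CC(C)[C:5]#[CH:7].Cl[B:8](Cl)[Cl:4]>>CC(C)/[C:5](=[CH:7]/[B:8](Cl)Cl)[Cl:4]`

`FC(F)(F)[C:5]#[CH:7].Cl[B:8](Cl)[Cl:4]>>FC(F)(F)/[C:5](=[CH:7]/[B:8](Cl)Cl)[Cl:4]`

Read from left to right, both reactions drawn here are of one class: each is a haloboration of an alkyne, boron and the halogen adding to one side over four centres.

One change separates the two drawings: the group on C5 is isopropyl in the isopropyl member and trifluoromethyl in the trifluoromethyl member. Each member starts from a terminal alkyne and boron trichloride. In the alkyne, C7 carries the terminal hydrogen and C5 carries the varied group. In boron trichloride, B8 holds three chlorines, and Cl4 is the one that moves.

Bond changes, the same for both members: C7-B8 forms, C5-Cl4 forms, and B8-Cl4 breaks. The C7-C5 triple bond drops to a double bond. The other two chlorines stay on B8.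

Position of the varied group: it is attached directly to C5, an atom that gains a bond, and C5 is the neighbour of C7. The group's own atoms are outside the drawn bond changes: a carbon with two methyl groups and a hydrogen in the isopropyl member, a carbon with three fluorines in the trifluoromethyl member.

Products: each is an alkenyl dichloroborane. C7 keeps its hydrogen and now bears B8 with its two chlorines, while C5 bears Cl4 and the varied group. As drawn, Cl4 and B8 stand on one side of the C7-C5 double bond.

A gap is called only where it is larger than 1.0 kcal/mol; the energies in both media rest on the geometries optimised in the gas phase; for either member a barrier is the height above the separated molecules; all barriers here are electronic energies from one level, B3LYP-D3(BJ)/def2-SVP.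

For the isopropyl member the barrier in the gas phase is 6.9 kcal/mol, for the trifluoromethyl member it is 19.8 kcal/mol; the gap is 12.9 kcal/mol, and the lower barrier is the isopropyl member's.

The barriers in a conductor-like polarizable continuum model of toluene are 3.8 kcal/mol for the isopropyl member and 18.8 kcal/mol for the trifluoromethyl member, a gap of 15.0 kcal/mol with the isopropyl member as the lower.

With the change of medium the isopropyl member's barrier moves by -3.1 kcal/mol and the trifluoromethyl member's by -1.0 kcal/mol: the gap (the trifluoromethyl member's barrier less the isopropyl member's) goes from +12.9 kcal/mol to +15.0 kcal/mol and so moves by 2.1 kcal/mol.

Taking the counted pairs of the class together, 50 pairs of 59 reactions, a single barrier moves by a median of 1.9 kcal/mol, the gap of a pair by a median of 0.2 kcal/mol, signs left aside; eight of ten gaps stay within 1.0 kcal/mol; 34 of the pairs have a gap that is called in the gas phase: in the conductor-like model of toluene the order is kept in 32 of these, turned round in none and too close to call in 2; this pair is among those counted.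

If a further pair of this class is in question, the gap in the gas phase carries over to the conductor-like model of toluene as it is, within 1.0 kcal/mol in eight cases of ten; a barrier by itself moves by 1.9 kcal/mol in the median, at least twice as far as a gap (0.2 kcal/mol); how true the continuum model is lies outside these numbers.

With 2.1 kcal/mol, the move of this pair's gap lies beyond the allowance of 1.0 kcal/mol; and the order stands: the lower barrier is the isopropyl member's in the gas phase and in the conductor-like model of toluene.

How often such an estimate holds was counted on some computed cases of the class; for further cases it may hold less often.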